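`CC(=O)/[CH:8]=[N+:3](\C)[CH2-:6].C[C:5](C(F)(F)F)=[CH2:9]`

Start with what sits on the atoms that react. One partner is a chain of three atoms: C8, N3 and C6. C8 carries an acetyl group and one hydrogen, and it is double-bonded to N3. N3 carries a methyl group and is drawn with a plus sign. C6 is a methylene end, drawn with a minus sign. The other partner is an alkene. Its C5 carries a methyl group and a trifluoromethyl group, and its C9 is a methylene end. The step as drawn is `CC(=O)/[CH:8]=[N+:3](\C)[CH2-:6].C[C:5](C(F)(F)F)=[CH2:9]>>CC(=O)[C@H:8]1[N:3](C)[CH2:6][CH2:9][C@:5]1(C)C(F)(F)F`.

Across the arrow, two bonds form: C8-C5 and C6-C9. C5-C9 and C8-N3 each drop to a single bond. Read round the new ring: N3, C6, C9, C5, C8, and back to N3. The drawn product has a five-membered ring with one nitrogen in it. The acetyl group and the trifluoromethyl group end up on neighbouring ring atoms, C8 and C5. C5 now holds four carbons, and C6 and C9 stand as two methylene units in a row. The methyl group stays on N3.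

The step drawn here, read from left to right, is a 1,3-dipolar cycloaddition of an azomethine ylide to an alkene.

This path goes through the endo transition state, with the acetyl carbonyl group s-cis to the C8-N3 double bond. To follow it, energies and bond orders are needed. Unless something else is named, barriers are counted from the complex of the two partners and given in electronic energy, in the gas phase, at B3LYP-D3(BJ)/def2-SVP. Bond orders are Wiberg bond orders in the IAO basis.

Look at the gap between C8 and C5 and the gap between C6 and C9. In the calculation, the point at 1% of the stretch of the path in which the bonds change has an electronic energy at B3LYP-D3(BJ)/def2-SVP in the gas phase of 2.3 kcal/mol above the complex of the two partners, with 2.92 Å for C8-C5 (bond order 0.06), 2.74 Å for C6-C9 (0.08).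

Where does the transition state lie? The transition state is reached at 34% of the stretch of the path in which the bonds change.

How high is the barrier there? The calculation gives a 5.6 kcal/mol barrier at B3LYP-D3(BJ)/def2-SVP in the gas phase, in electronic energy, above the complex of the two partners. Beside it stands a 7.7 kcal/mol barrier at ωB97M-V/def2-TZVP//B3LYP-D3(BJ)/def2-SVP in the gas phase, in electronic energy, above the complex of the two partners.

Is this transition state early or late? Early or late is judged here by the bond orders: on average the two forming bonds have come 26% of their way at the transition state (early under 40%, late over 60%), which makes it early; the place on the way, in per cent of the stretch, is a second measure. The path runs in one stage.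

Turn back to C8 and C5, and to C6 and C9. On the computed path, the point at 74% of the stretch of the path in which the bonds change has an electronic energy at B3LYP-D3(BJ)/def2-SVP in the gas phase of 15.1 kcal/mol below the complex of the two partners, with 2.20 Å for C8-C5 (bond order 0.58), 1.60 Å for C6-C9 (0.93). From the point at 74% of that stretch the energy has 24.3 kcal/mol yet to fall to the minimum at the product end of the path. The step has a reaction energy of -39.4 kcal/mol at B3LYP-D3(BJ)/def2-SVP in the gas phase, in electronic energy, between the minima at the two ends of the path. Endo and exo go by the alkene's methyl group here, and not by its trifluoromethyl group. For steps of this kind the more reliable ωB97M-V/def2-TZVP puts the reaction energy about 9 kcal/mol lower than B3LYP-D3(BJ)/def2-SVP does, which would make it about -48 kcal/mol for this step.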